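`[CH2:8]=[CH:6][CH:9]=[CH2:4].C[N:5]=[O:3]>>C[N:5]1[CH2:8][CH:6]=[CH:9][CH2:4][O:3]1`

`CC(=O)O/[CH:4]=[CH:9]/[CH:6]=[CH2:8].C[N:5]=[O:3]>>CC(=O)O[C@H:4]1[CH:9]=[CH:6][CH2:8][N:5](C)[O:3]1`

Each of the two reactions drawn here, read from left to right, is a hetero-Diels-Alder reaction of a diene with a heterodienophile.

One change separates the two drawings: the hydrogen member has a plain hydrogen on C4 of the diene, and the acetoxy member has an acetoxy group there, joined to C4 through its ester oxygen. Everything else is drawn alike. In the hydrogen member the diene is butadiene, with the chain running C8, C6, C9, C4 and double bonds at C8-C6 and C9-C4. The acetoxy member has that same chain plus the group. The partner in both is nitrosomethane: a methyl group on N5, and N5 double-bonded to O3.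

Two bonds form in each member: C8-N5 and C4-O3. Nothing is drawn as breaking. C8-C6 drops to a single bond, C9-C4 drops to a single bond, C6-C9 rises to a double bond, and N5-O3 drops to a single bond. Note for later: the changed group sits on C4, a reacting atom.

Each product is a six-membered ring of N5, C8, C6, C9, C4 and O3, with N5 and O3 adjacent, the methyl group on N5 and a double bond at C6-C9. In the acetoxy member's product the group stays on C4, right beside ring oxygen O3, and C4 is drawn as a stereocentre.

Electronic energy and the gas phase apply to every barrier here; both levels use one set of geometries, optimised at B3LYP-D3(BJ)/def2-SVP; which barrier is the lower is said only for gaps over 1.0 kcal/mol; both members' barriers are counted from the separated molecules.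

At B3LYP/def2-SVP, the hydrogen member has a barrier of 10.4 kcal/mol and the acetoxy member one of 9.5 kcal/mol; at 0.9 kcal/mol apart the two are too close to call.

At B3LYP-D3(BJ)/def2-SVP the calculation gives 4.5 kcal/mol for the hydrogen member and 3.1 kcal/mol for the acetoxy member; the acetoxy member's is the lower by 1.4 kcal/mol.

Between B3LYP/def2-SVP and B3LYP-D3(BJ)/def2-SVP the two barriers move by -5.9 kcal/mol (the hydrogen member) and -6.4 kcal/mol (the acetoxy member); with its sign, as the acetoxy member's barrier less the hydrogen member's, the gap reads -0.9 kcal/mol and then -1.4 kcal/mol: a move of 0.5 kcal/mol.

Among 509 counted pairs that 516 reactions of the class form, the median size of a barrier's move is 7.2 kcal/mol, that of a gap's move 0.3 kcal/mol; 0.8 kcal/mol or less is the move of eight gaps in ten; the order that is called at B3LYP/def2-SVP, in 349 pairs, stands at B3LYP-D3(BJ)/def2-SVP in 322, is turned round in 2 and is too close to call in 25; this pair is one of those counted.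

If a further pair of this class is in question, the gap at B3LYP-D3(BJ)/def2-SVP is usually found within 0.8 kcal/mol of the gap at B3LYP/def2-SVP; against a gap's 0.3 kcal/mol, a barrier's own median move is 7.2 kcal/mol: twice as much or more; none of these numbers says how accurate either level is.

The gap of this pair moves by 0.5 kcal/mol, which lies within the 0.8 kcal/mol that covers eight cases of ten; and an order that cannot be called at B3LYP/def2-SVP is called at B3LYP-D3(BJ)/def2-SVP: the lower barrier is the acetoxy member's.

How often such an estimate holds was counted on some computed cases of the class; for further cases it may hold less often.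

The barriers are better taken from ωB97M-V/def2-TZVP, which on the same geometries gives 13.8 kcal/mol for the hydrogen member and 12.6 kcal/mol for the acetoxy member.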